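What has to happen to the bonds in `COC(=O)[C:3]#[N+:1][N-:8]C.C[C:4]#[CH:2]>>COC(=O)[c:3]1[n:1][n:8](C)[c:4](C)[cH:2]1`, and what barrier does the step carry? The step drawn here, read from left to right, is a 1,3-dipolar cycloaddition of a nitrile imine to an alkyne.

Two new bonds have to be made, C3-C2 and N8-C4, and no bond has to break outright. The three-atom unit lies in `C[N-:8][N+:1]#[C:3]C(=O)OC`, where C3 is triple-bonded to N1 and N1 is singly bonded to N8. As drawn, N1 carries a formal positive charge and N8 a formal negative charge. C3 bears the methyl ester group through its carbonyl carbon, N8 bears a methyl group, and N1 bears no substituent at all. The partner is propyne, `[CH:2]#[C:4]C`, with C2 and C4 joined by a triple bond. C2 is the terminal carbon and bears a hydrogen, while C4 bears a methyl group.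

The two new bonds join the ends of the three-atom unit to the two alkyne carbons. The carbon with the ester group, C3, pairs with the carbon with the hydrogen, C2. The nitrogen with the methyl group, N8, pairs with the carbon with the methyl group, C4. The triple bonds C3-N1 and C2-C4 are drawn as triple in the reactants and as ring bonds in the product.

The product, `COC(=O)[c:3]1[cH:2][c:4](C)[n:8](C)[n:1]1`, is a neutral pyrazole, and the ring closed through C3, N1, N8, C4 and C2 is what is new in it. The formal charges of the reactant are gone. In the ring, C3 bears the ester group, N8 and C4 bear one methyl group each, C2 bears its hydrogen, and N1 bears only its two ring bonds.

Both barriers count from the separated molecules, at B3LYP-D3(BJ)/def2-SVP, with geometries and harmonic frequencies of that level, as ideal gases at 298.15 K and 1 atm each; in this class two molecules meet at the saddle point. The Gibbs free energy of activation is the electronic barrier plus the changes in zero-point energy and thermal enthalpy, plus the entropy term, which is minus the temperature times the change in entropy. 3.7 kcal/mol in electronic energy, 15.7 kcal/mol in free energy: a correction of +12.0 kcal/mol. The entropy term alone comes to +11.7 kcal/mol: at the saddle point two molecules move as one unit, and free motion has turned into vibration. 108 reactions of the class are counted: their median correction is +12.3 kcal/mol, and four of five run from +11.3 kcal/mol to +13.9 kcal/mol; here it lies inside that range. A margin of 1.6 kcal/mol around the electronic barrier plus 12.3 kcal/mol took in at least four in five of these reactions: keep it for a further reaction. This reaction's own sum, 16.0 kcal/mol, misses the computed 15.7 kcal/mol by 0.3 kcal/mol: inside the margin.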